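Groups first, as drawn: `CC(=O)Oc1cccc[c:1]1[O:5]/[CH:2]=[N:7]/C>>CC(=O)Oc1cccc[c:1]1[N:7](C)[CH:2]=[O:5]`. C1 is a carbon of a benzene ring and carries O5, and the ring carbon right next to C1 carries an acetate ester group, bound through its own oxygen. O5 links the ring to C2, which bears one hydrogen and is double-bonded to N7. N7 has a methyl group as its other substituent. The reactant is one neutral molecule, with no formal charges anywhere in the drawing, and the product is an isomer of it. What happens is a shift of the aryl ring from oxygen to nitrogen, across the O5, C2, N7 unit: C1-N7 forms and C1-O5 breaks. In the same step O5-C2 rises to a double bond and C2-N7 drops to a single bond. The product is a formamide: N7 now bears the aryl ring, the methyl group and the formyl carbon C2, and O5 has become the carbonyl oxygen, attached to C2 alone. 54 reactions that we have computed ourselves make up a card (the numbers of one class's reactions, counted together) of this reaction's class: each is, as drawn, a Chapman rearrangement; without exception they start from an imidate with an aromatic ring on its oxygen and a carbon group on its nitrogen. All energies here are electronic, at ωB97M-V/def2-TZVP//B3LYP-D3(BJ)/def2-SVP in the gas phase, and a barrier is measured from the minimum at the reactant end of the path. With 44.4 kcal/mol as their median, eight of ten of the card's barriers fall between 39.5 kcal/mol and 46.8 kcal/mol. The card checks itself: one member is left out and estimated by the median of the rest, and so each in turn; the mean miss is 2.8 kcal/mol, and for 39% of the members the estimate comes within two kcal/mol. For this reaction the estimate, the median of the other members, is 44.4 kcal/mol. Computed, this reaction's barrier comes to 44.1 kcal/mol. The range of eight in ten of the card's barriers has this one inside it. The estimate is 0.3 kcal/mol too high; this miss is smaller than the card's mean error, 2.8 kcal/mol. At the saddle point, C1-N7 spans 1.80 Å to 1.93 Å over the card's middle eight tenths, is estimated at 1.89 Å and calculated at 1.84 Å; C1-O5 spans 1.68 Å to 1.82 Å over the card's middle eight tenths, is estimated at 1.78 Å and calculated at 1.72 Å.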